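The question: what barrier does each of the four paths joining `C=C/C=C/F` and `O=C/C=C/C(F)(F)F` have, and what goes along with those barriers?

In the diene `F/[CH:7]=[CH:5]/[CH:6]=[CH2:1]`, a fluorine sits on the terminal carbon C7, which is bonded to C5, and the other terminal carbon C1 is a methylene end bonded to C6. In the dienophile `O=C/[CH:8]=[CH:3]/C(F)(F)F`, the aldehyde group sits on C8 and the trifluoromethyl group on C3, and these two carbons share the double bond. Two ways of joining the ends can be read off. On the ortho paths, C1-C3 and C7-C8 form: `F/[CH:7]=[CH:5]/[CH:6]=[CH2:1].O=C/[CH:8]=[CH:3]/C(F)(F)F>>O=C[C@H:8]1[C@@H:7](F)[CH:5]=[CH:6][CH2:1][C@@H:3]1C(F)(F)F`. On the meta paths, C1-C8 and C7-C3 form: `F/[CH:7]=[CH:5]/[CH:6]=[CH2:1].O=C/[CH:8]=[CH:3]/C(F)(F)F>>O=C[C@@H:8]1[CH2:1][CH:6]=[CH:5][C@H:7](F)[C@H:3]1C(F)(F)F`. In the ortho products the carbon with the fluorine is bonded to the carbon with the aldehyde group, and in the meta products it is bonded to the carbon with the trifluoromethyl group. On all four paths C6-C5 rises to a double bond. C1-C6 drops to a single bond, C5-C7 drops to a single bond and C3-C8 drops to a single bond. Each way of joining goes by two names, endo and exo, and the four products are drawn as `O=C[C@H]1[C@@H](F)C=CC[C@@H]1C(F)(F)F` for endo ortho, `O=C[C@H]1[C@H](C(F)(F)F)CC=C[C@@H]1F` for exo ortho, `O=C[C@@H]1CC=C[C@H](F)[C@H]1C(F)(F)F` for endo meta and `O=C[C@@H]1CC=C[C@@H](F)[C@H]1C(F)(F)F` for exo meta. Each transition state has a ring of six reacting atoms, and in each the aldehyde carbonyl is s-cis to the reacting C3-C8 double bond.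

From these structures the forecaster reasoned that the fluorine on C7 would push electron density to C1. It reasoned that the aldehyde would make C3 the more electrophilic end of the dienophile. The forecaster argued that pairing C1 with C3 should be the matched combination. It expected the meta paths to be mismatched and to bring the fluorine and the trifluoromethyl group together at one forming bond. The forecaster expected that both ortho paths would lie below both meta paths. An endo path should let the aldehyde carbonyl interact with the diene orbitals and should keep the trifluoromethyl group outside. The forecaster expected that the endo path would lie below the exo path in each pair.

Barriers are counted from the separated molecules; unless something else is named they are given in electronic energy, in the gas phase, at ωB97M-V/def2-TZVP//B3LYP-D3(BJ)/def2-SVP. The blind forecast that the barriers would rise in the order the endo ortho path, the exo ortho path, the endo meta path and the exo meta path holds as far as the calculation tells them apart: in rising order of the barrier in electronic energy above the separated molecules at ωB97M-V/def2-TZVP//B3LYP-D3(BJ)/def2-SVP in the gas phase: the endo ortho path, 13.2 kcal/mol, and the exo ortho path, 13.8 kcal/mol, about the same; the endo meta path, 14.9 kcal/mol, and the exo meta path, 15.5 kcal/mol, about the same.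

Inside the ortho pair, the barrier in electronic energy above the separated molecules at ωB97M-V/def2-TZVP//B3LYP-D3(BJ)/def2-SVP in the gas phase of the exo ortho path and that of the endo ortho path lie 0.6 kcal/mol apart, which counts as about the same. The endo ortho path and the exo ortho path lie too close to name a winner. Between the two endo paths, the barrier in electronic energy above the separated molecules at ωB97M-V/def2-TZVP//B3LYP-D3(BJ)/def2-SVP in the gas phase of the endo meta path lies 1.7 kcal/mol above that of the endo ortho path. Across the endo ortho and exo meta paths, the barrier in electronic energy above the separated molecules at ωB97M-V/def2-TZVP//B3LYP-D3(BJ)/def2-SVP in the gas phase of the exo meta path lies 2.3 kcal/mol above that of the endo ortho path.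

What sets the transition states apart can be followed through the forming bonds. The bond orders are of Wiberg's kind, in the IAO basis, at B3LYP-D3(BJ)/def2-SVP. The transition state is early in all four paths.

The endo ortho path forms C1-C3 and C7-C8. C1-C3 stands at 42% of its change in bond order at the transition state of the endo ortho path, and C7-C8 stands at 20% of its change in bond order. C1-C3 is further along than C7-C8 at the transition state of the endo ortho path, and on average the two forming bonds stand at 31% of their change in bond order at the transition state of the endo ortho path.

The exo ortho path forms C1-C3 and C7-C8 as well. C1-C3 stands at 43% of its change in bond order at the transition state of the exo ortho path, and C7-C8 stands at 21% of its change in bond order. At the transition state of the exo ortho path, C1-C3 is further along than C7-C8, and on average the two forming bonds stand at 32% of their change in bond order at the transition state of the exo ortho path.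

The endo meta path forms C1-C8 and C7-C3. C1-C8 stands at 27% of its change in bond order at the transition state of the endo meta path, and C7-C3 stands at 38% of its change in bond order. For the pair as a whole, on average the two forming bonds stand at 32% of their change in bond order.

The exo meta path forms C1-C8 and C7-C3 as well. C1-C8 stands at 28% of its change in bond order at the transition state of the exo meta path, and C7-C3 stands at 41% of its change in bond order. For the pair as a whole, on average the two forming bonds stand at 34% of their change in bond order.

Where the two forming bonds are compared within each path, the measure is the synchronicity. In rising order of the synchronicity at the transition state: the endo ortho path, 0.65, and the exo ortho path, 0.66, about the same; the exo meta path, 0.81, and the endo meta path, 0.83, about the same.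

Beside the barriers stand the reaction energies of the four products. The endo ortho product comes with a reaction energy on the endo ortho path of -49.6 kcal/mol in electronic energy between the separate, relaxed molecules of the two sides at ωB97M-V/def2-TZVP//B3LYP-D3(BJ)/def2-SVP in the gas phase. The exo ortho product comes with a reaction energy on the exo ortho path of -48.5 kcal/mol in electronic energy between the separate, relaxed molecules of the two sides at ωB97M-V/def2-TZVP//B3LYP-D3(BJ)/def2-SVP in the gas phase. The endo meta product has a reaction energy on the endo meta path of -47.2 kcal/mol in electronic energy between the separate, relaxed molecules of the two sides at ωB97M-V/def2-TZVP//B3LYP-D3(BJ)/def2-SVP in the gas phase. The exo meta product has a reaction energy on the exo meta path of -47.7 kcal/mol in electronic energy between the separate, relaxed molecules of the two sides at ωB97M-V/def2-TZVP//B3LYP-D3(BJ)/def2-SVP in the gas phase.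

Does the reaction energy go along with the barrier here?

Among the four paths, in every pair that differs in both, the lower barrier in electronic energy above the separated molecules at ωB97M-V/def2-TZVP//B3LYP-D3(BJ)/def2-SVP in the gas phase goes with the lower reaction energy between the separate, relaxed molecules of the two sides; in one further pair the barrier differs though the reaction energy does not.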